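`COC(=O)[C:8]1=[C:4](c2cccnc2)[N:1](C)[C:9](=[O:2])[C:10]1=[O:6]`

A methyl group on N1, a pyridine ring on C4 and a methyl ester group on C8 are what the drawing places at the reacting atoms of `COC(=O)[C:8]1=[C:4](c2cccnc2)[N:1](C)[C:9](=[O:2])[C:10]1=[O:6]>>COC(=O)[C:8](/[C:4](c1cccnc1)=[N:1]/C)=[C:10]=[O:6].[C-:9]#[O+:2]`. As drawn, from left to right, this step is a loss of carbon monoxide from a pyrrole-2,3-dione to an imidoylketene. The reactant holds a five-membered ring, closed through N1, C9, C10, C8 and C4. Within it, C9 carries the carbonyl oxygen O2 and stands between N1 and C10, while C10 carries the carbonyl oxygen O6 and stands between C9 and C8, which puts the two carbonyl groups on neighbouring ring atoms. C8 and C4 share the carbon-carbon double bond of the ring. Two bonds break: N1-C9 and C9-C10. These are the two ring bonds at C9, and their loss opens the ring and leaves C9 and O2 as carbon monoxide, which is drawn with a triple bond between the two atoms, a negative formal charge on C9 and a positive one on O2. In the open-chain product, N1-C4 rises to a double bond, which makes N1 an imine nitrogen with two neighbours, C4 and the methyl carbon. C8-C4 drops to a single bond. C10-C8 rises to a double bond, and C10, bonded to three atoms in the reactant, has only C8 and O6 as neighbours in the ketene. As its zero a barrier has the reactant at its lowest located minimum; the geometries are those optimised in the gas phase, and a solvent model enters by single-point energies on them; the level is B3LYP-D3(BJ)/def2-SVP throughout, and the kind of energy is electronic. The barrier of this step is 50.9 kcal/mol in a conductor-like polarizable continuum model of acetonitrile, 52.5 kcal/mol in the SMD (solvation model based on density) continuum model of acetonitrile, and the shift is +1.6 kcal/mol. In the class as counted, 245 steps, the same change of model shifts the barrier by +1.6 kcal/mol in the median, and by +1.3 kcal/mol to +1.9 kcal/mol in eight of ten; this step, itself counted, lies within that span. Where a further step of this class comes in, the estimate of the barrier in the SMD model of acetonitrile is the value in the conductor-like model of acetonitrile plus 1.6 kcal/mol, the margin being 0.3 kcal/mol, the farthest that the span runs from its median; the margin speaks of the shift alone and leaves open whether either model is right. For the step at hand, 50.9 kcal/mol plus 1.6 kcal/mol gives 52.5 kcal/mol, the very value computed in the SMD model of acetonitrile, to the tenth; with nothing added the gap would be 1.6 kcal/mol.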